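Look first at the groups around the reacting atoms in `CC(C[C@@H](C(=O)N1NCCC[CH:5]1)CC(NO)=O)C.C(#N)[CH:9]=[CH2:1]>>CC(C)C[C@H](CC(NO)=O)C(N1NCCC[C@H:5]1[CH2:1][CH:9]C#N)=O`. C5, the radical carbon of the substrate, is bonded to the acylated ring nitrogen. The ring of the substrate holds six atoms, two of them adjacent nitrogens. C1 is the methylene end of the acrylonitrile, and C9 carries the cyano group.

Which bonds change? C5-C1 forms, and C1-C9 falls to a single bond. The unpaired electron of the product sits on C9. The step is an addition of a carbon radical to an alkene with an acceptor group.

Before any numbers, what would you expect from these structures? The forecaster reasoned that the radical at C5 should be fairly nucleophilic. The cyano group should lower the acceptor orbital of the alkene, so polar charge transfer from the radical should help the transition state. The forecaster expected a clearly exothermic step, and it inferred that the transition state would be early with a long forming bond. The forecaster reasoned that the radical would have to give up some delocalisation and pyramidalise, and it judged that this cost would be balanced by the polar help.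

Now for the transition state: how long is the forming bond? The saddle point shows C5-C1 at 2.23 Å in the transition state, beside C1-C9 measuring 1.37 Å in the transition state. The guess of 2.30 Å for C5-C1 turned out 0.07 Å too long. Now compare C1-C9 in the reactant and the product, where you find a C1-C9 separation of 1.33 Å at the path's start and a C1-C9 distance of 1.49 Å at the path's end. In the product, the new bond shows C5-C1 measuring 1.55 Å at the path's end.

How large is the barrier? The scale is gas-phase electronic energy, from the complex of both partners. The neural network potential OrbMol v2 supplied the coordinates and energies. The computation finds a barrier that comes to 5.0 kcal/mol. The blind guess of 7.0 kcal/mol for the barrier ended up 2.0 kcal/mol too high. A single arrangement and conformer of the partners was followed, and a lower one may exist.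

And where does the step come out? Its balance is a -19.1 kcal/mol reaction energy from the first minimum to the last. The potential imitates ωB97M-V with def2-TZVPD.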